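The reaction as drawn is `C[N+:6](=[CH2:2])[CH2-:7].CCO[CH:5]=[C:1](C)C>>CCO[C@@H:5]1[CH2:2][N:6](C)[CH2:7][C:1]1(C)C`. The dipole `C[N+:6](=[CH2:2])[CH2-:7]` has a nitrogen, N6, that carries one methyl group and stands between two methylene ends, C2 and C7. Each of these ends carries two hydrogen atoms and no other group, and the formal charges sit on N6 and C7. The alkene `CCO[CH:5]=[C:1](C)C` has an ethoxy group and one hydrogen on C5, and two methyl groups on C1. Two bonds form, C2-C5 and C7-C1, and they close a ring of five atoms that holds N6. In the drawing, C5-C1 drops to a single bond, and C2-N6 drops to a single bond as well. The ring nitrogen keeps its methyl group, and C5 keeps its ethoxy group.

The fork here lies in no choice of bonds, as both paths make the same two from the same two molecules. The paths go by name instead, and the names take the ethoxy group as their reference. The endo path leads to `CCO[C@@H:5]1[CH2:2][N:6](C)[CH2:7][C:1]1(C)C` and the exo path to `CCO[C@H:5]1[CH2:2][N:6](C)[CH2:7][C:1]1(C)C`, two structures drawn with opposite configuration at C5. These are mirror images, and the hand drawn is arbitrary, as each path gives both enantiomers. On both paths the reacting atoms form a ring of five atoms at the transition state.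

The forecaster reasoned that the two arrangements would differ in where the ethoxy group stood relative to the nitrogen methyl group. It reasoned that an alkoxy group would offer the dipole no stabilizing orbital overlap. The forecaster expected a mild repulsion between the ethoxy oxygen and the nitrogen methyl region in the endo arrangement, and it expected a small attraction in that same arrangement. It thought that the two methyl groups on C1 would act alike on both paths. The forecaster judged that the repulsion would edge out the attraction. The forecaster expected that the exo barrier would be the lower one and that the gap would be slight.

Here the level is ωB97M-V/def2-TZVP//B3LYP-D3(BJ)/def2-SVP in the gas phase, energies are told in electronic energy and a barrier is measured from the separated molecules, save where something else is named. The blind forecast that the exo path would have the lower barrier holds: the barrier in electronic energy above the separated molecules at ωB97M-V/def2-TZVP//B3LYP-D3(BJ)/def2-SVP in the gas phase on the exo path, 4.0 kcal/mol, is lower than that on the endo path, 5.1 kcal/mol. As for the size of the gap, the blind forecast of 1.3 kcal/mol for the gap by which the exo path would lie below the other, both barriers taken in electronic energy above the separated molecules at ωB97M-V/def2-TZVP//B3LYP-D3(BJ)/def2-SVP in the gas phase, came out 0.2 kcal/mol too large, which counts as a hit.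

Stated from the side of the endo path, the barrier in electronic energy above the separated molecules at ωB97M-V/def2-TZVP//B3LYP-D3(BJ)/def2-SVP in the gas phase of the endo path lies 1.1 kcal/mol above that of the exo path. On these barriers, the exo path is favoured over the endo path, of the paths computed. For comparison, the barrier in electronic energy above the separated molecules at B3LYP-D3(BJ)/def2-SVP in the gas phase on the exo path, 0.5 kcal/mol, and that on the endo path, 1.5 kcal/mol, are about the same. The two products make the next comparison. The reaction energy in electronic energy between the separate, relaxed molecules of the two sides at ωB97M-V/def2-TZVP//B3LYP-D3(BJ)/def2-SVP in the gas phase on the exo path, -71.4 kcal/mol, and that on the endo path, -71.4 kcal/mol, are about the same.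

Turning to the transition states, by bond order is meant the Wiberg bond order in the IAO basis, by charge the IAO charge, at B3LYP-D3(BJ)/def2-SVP. The transition state is early in both paths. The two new bonds at each saddle point come next. C7-C1 and C2-C5 are about equally far along at the exo transition state, and C2-C5 and C7-C1 are about equally far along at the endo transition state. Across the pair, the two paths are about the same in the share of its change in bond order that C2-C5 has made, the share of its change in bond order that C7-C1 has made, the charge on C5 and the charge on C1, all at the transition state.

Two charges are still open, those on the methylene ends of the dipole. At C2, the charge on C2 at the endo transition state, -0.29 e, is more positive than that at the exo transition state, -0.35 e. At the other methylene end the calculation shows C7 with a charge of -0.30 e at the endo transition state, beside C7 with a charge of -0.28 e at the exo transition state.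

Does the charge on C2 at the transition state go along with the barrier in this pair?

In this pair the lower barrier in electronic energy above the separated molecules at ωB97M-V/def2-TZVP//B3LYP-D3(BJ)/def2-SVP in the gas phase goes with the more negative charge on C2 at the transition state.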